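"When someone quotes the barrier for this allyl thiocyanate shift, which number do they mean?"

Start with the drawing: `FC(F)[C:5](=[CH2:2])[CH2:4][S:8][C:6]#[N:9]>>FC(F)[C:5]([CH2:2][N:9]=[C:6]=[S:8])=[CH2:4]`. The difluoromethyl group sits on C5, the central carbon of the allyl unit, between the two methylene ends C2 and C4. C4 carries the sulfur S8, and S8 carries the cyano group, in which C6 is triple-bonded to N9. C2 is joined to C5 by a double bond. The N9-C2 bond forms and the S8-C4 bond breaks. In the same step C4-C5 rises to a double bond, C5-C2 drops to a single bond, C6-S8 rises to a double bond, and C6-N9 drops to a double bond. At the transition state the reacting atoms form a ring of six atoms.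

The step drawn here, read from left to right, is a [3,3]-sigmatropic rearrangement of an allylic cyanate or thiocyanate to an isocyanate or isothiocyanate.

From the structures alone, the forecaster expected the product to lie below the reactant. It argued that the carbon-nitrogen single bond would be stronger than the carbon-sulfur single bond. It thought that the isothiocyanate would enjoy better delocalization. For the climb, the forecaster pictured a cyclic transition state with a stretched carbon-sulfur bond and a partly formed carbon-nitrogen bond. It reasoned that the inductive pull of the difluoromethyl group would deplete the allyl pi system and raise the barrier a little.

Now your question. Unless something else is named, an energy here is an electronic energy at ωB97M-V/def2-TZVP on geometries from B3LYP-D3(BJ)/def2-SVP in the gas phase and a barrier is counted from the reactant at its lowest located minimum. The calculation gives a 26.7 kcal/mol barrier in electronic energy above the reactant at its lowest located minimum at ωB97M-V/def2-TZVP//B3LYP-D3(BJ)/def2-SVP in the gas phase. As to the height of the climb, the blind forecast of 27.0 kcal/mol for the barrier in electronic energy above the reactant at its lowest located minimum at ωB97M-V/def2-TZVP//B3LYP-D3(BJ)/def2-SVP in the gas phase was 0.3 kcal/mol too high, which counts as a hit.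

That is the bare electronic energy, and other kinds of energy stand beside it. Next on the ladder stands a 26.2 kcal/mol barrier in electronic energy with zero-point energy above the reactant at its lowest located minimum at ωB97M-V/def2-TZVP//B3LYP-D3(BJ)/def2-SVP in the gas phase. Going from electronic energy to electronic energy with zero-point energy at B3LYP-D3(BJ)/def2-SVP in the gas phase moves the barrier, counted from the reactant at its lowest located minimum, by 0.5 kcal/mol: the two values count as about the same. Then comes a 25.7 kcal/mol barrier in enthalpy above the reactant at its lowest located minimum at ωB97M-V/def2-TZVP//B3LYP-D3(BJ)/def2-SVP in the gas phase.

The free energy of activation is the free-energy difference between the transition state and the reactant. For this step the calculation reports a 27.3 kcal/mol barrier in free energy (harmonic, 1 atm) above the reactant at its lowest located minimum at ωB97M-V/def2-TZVP//B3LYP-D3(BJ)/def2-SVP in the gas phase. Going from electronic energy to free energy (harmonic, 1 atm) at B3LYP-D3(BJ)/def2-SVP in the gas phase moves the barrier, counted from the reactant at its lowest located minimum, by 0.6 kcal/mol: the two values count as about the same. Treating the low modes separately yields a 26.9 kcal/mol barrier in free energy (low modes after Grimme, 1 atm) above the reactant at its lowest located minimum at ωB97M-V/def2-TZVP//B3LYP-D3(BJ)/def2-SVP in the gas phase. On the standard state, the computed values are a 27.3 kcal/mol barrier in free energy (harmonic, 1 M) above the reactant at its lowest located minimum at ωB97M-V/def2-TZVP//B3LYP-D3(BJ)/def2-SVP in the gas phase and a 26.9 kcal/mol barrier in free energy (low modes after Grimme, 1 M) above the reactant at its lowest located minimum at ωB97M-V/def2-TZVP//B3LYP-D3(BJ)/def2-SVP in the gas phase.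

Where does the count start? So far it has started from the reactant at its lowest located minimum. From the other starting point, the end of the path itself, the step shows a 26.7 kcal/mol barrier in electronic energy above the minimum at the reactant end of the path at ωB97M-V/def2-TZVP//B3LYP-D3(BJ)/def2-SVP in the gas phase.

The step leads to the isothiocyanate `C=C(CN=C=S)C(F)F`. The step has a reaction energy that comes to -4.3 kcal/mol in electronic energy between the reactant and the product, each at its lowest located minimum at ωB97M-V/def2-TZVP//B3LYP-D3(BJ)/def2-SVP in the gas phase. The blind forecast of -12.0 kcal/mol for the reaction energy in electronic energy between the reactant and the product, each at its lowest located minimum at ωB97M-V/def2-TZVP//B3LYP-D3(BJ)/def2-SVP in the gas phase was 7.7 kcal/mol too low. The path has a reaction energy that comes to -3.3 kcal/mol in electronic energy between the minima at the two ends of the path at ωB97M-V/def2-TZVP//B3LYP-D3(BJ)/def2-SVP in the gas phase. The same path shows a reaction energy that comes to -11.2 kcal/mol in electronic energy between the minima at the two ends of the path at B3LYP-D3(BJ)/def2-SVP in the gas phase.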